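Notes to self, structures first: `C[C:8]#[N+:9][CH2-:3].Fc1cc(F)cc(C[C:2]#[CH:4])c1>>C[C:8]1=[N:9][CH2:3][CH:4]=[C:2]1Cc1cc(F)cc(F)c1`. On the left, C8 carries a methyl group and is bonded to N9, and N9 carries the formal plus charge. C3 is a methylene end on N9 with the formal minus charge. On the right, C4 is the terminal alkyne carbon and keeps its one hydrogen. C2 is the inner alkyne carbon, and it carries a methylene group that links it to a phenyl ring with two fluorines, each meta to that methylene. That ring is one carbon away from C2 and takes no part in the bond changes as drawn. C4 has only its hydrogen as a neighbour group, so the two alkyne ends differ.

Two bonds form, C8-C2 and C3-C4. So the methyl-bearing carbon ends up joined to the substituted alkyne carbon, and the methylene end to the terminal one. The product has a five-membered ring of C8, N9, C3, C4 and C2, with no formal charges left, a carbon-nitrogen double bond in the ring and C2-C4 drawn as a double bond.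

As drawn, from left to right, this step is a 1,3-dipolar cycloaddition of a nitrile ylide to an alkyne.

The saddle point and the minima on both sides were optimised at B3LYP-D3(BJ)/def2-SVP in gas phase, and every other level here is a single point on those structures. How far does the barrier differ from level to level on this one saddle point? How high does it come out at each level, and what does the whole step come to?

Unless the sentence names something else, read every energy as electronic energy at B3LYP-D3(BJ)/def2-SVP in the gas phase and every barrier as measured from the separated molecules.

Shifts first, one functional after another. Opening with the level that has another basis set and the B3LYP name in common with the geometry's own, set against B3LYP-D3(BJ)/def2-SVP, B3LYP/6-31G(d)//B3LYP-D3(BJ)/def2-SVP raises the barrier, counted from the separated molecules, by 6.9 kcal/mol (this shift includes the effect of dropping the dispersion correction); both barriers are in electronic energy in the gas phase. Next, for the level that shares the geometry's basis set, set against B3LYP-D3(BJ)/def2-SVP, PBE0-D3(BJ)/def2-SVP//B3LYP-D3(BJ)/def2-SVP lowers the barrier, counted from the separated molecules, by 1.1 kcal/mol; both barriers are in electronic energy in the gas phase. Of the two levels that share a basis set with each other, the first goes like this: set against B3LYP-D3(BJ)/def2-SVP, M06-2X/def2-TZVP//B3LYP-D3(BJ)/def2-SVP raises the barrier, counted from the separated molecules, by 3.1 kcal/mol; both barriers are in electronic energy in the gas phase. For the other one of that pair, set against B3LYP-D3(BJ)/def2-SVP, ωB97M-V/def2-TZVP//B3LYP-D3(BJ)/def2-SVP raises the barrier, counted from the separated molecules, by 2.6 kcal/mol; both barriers are in electronic energy in the gas phase.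

Now the barriers themselves, same order. The calculation starts from a barrier of 2.9 kcal/mol at B3LYP-D3(BJ)/def2-SVP in the gas phase, in electronic energy, above the separated molecules. Next on the list is a barrier of 9.8 kcal/mol at B3LYP/6-31G(d)//B3LYP-D3(BJ)/def2-SVP in the gas phase, in electronic energy, above the separated molecules. Then comes a barrier of 1.8 kcal/mol at PBE0-D3(BJ)/def2-SVP//B3LYP-D3(BJ)/def2-SVP in the gas phase, in electronic energy, above the separated molecules, and beside it stands a barrier of 8.5 kcal/mol at PBE0-D3(BJ)/def2-SVP//B3LYP-D3(BJ)/def2-SVP in the gas phase, in electronic energy, above the complex of the two partners. The depth of the complex is no sharp number here: in a double-zeta basis close partners borrow each other's basis functions, and that lowers both the complex and the transition state by a few kcal/mol against the separated molecules.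

Two levels remain. The first of them has a barrier of 6.0 kcal/mol at M06-2X/def2-TZVP//B3LYP-D3(BJ)/def2-SVP in the gas phase, in electronic energy, above the separated molecules. The list closes with a barrier of 5.5 kcal/mol at ωB97M-V/def2-TZVP//B3LYP-D3(BJ)/def2-SVP in the gas phase, in electronic energy, above the separated molecules.

And the whole step, from the two reactants to the ring? The optimised structures carry a -94.8 kcal/mol reaction energy at B3LYP-D3(BJ)/def2-SVP in the gas phase, in electronic energy, between the separate, relaxed molecules of the two sides. Then come a -91.1 kcal/mol reaction energy at B3LYP/6-31G(d)//B3LYP-D3(BJ)/def2-SVP in the gas phase, in electronic energy, between the separate, relaxed molecules of the two sides and a -105.4 kcal/mol reaction energy at PBE0-D3(BJ)/def2-SVP//B3LYP-D3(BJ)/def2-SVP in the gas phase, in electronic energy, between the separate, relaxed molecules of the two sides. The remaining pair is a -93.0 kcal/mol reaction energy at M06-2X/def2-TZVP//B3LYP-D3(BJ)/def2-SVP in the gas phase, in electronic energy, between the separate, relaxed molecules of the two sides and a -98.1 kcal/mol reaction energy at ωB97M-V/def2-TZVP//B3LYP-D3(BJ)/def2-SVP in the gas phase, in electronic energy, between the separate, relaxed molecules of the two sides.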